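The first structure is `CN1O[C@@]2(N)C[C@@]12C`, a bicyclic molecule in which a four-membered ring and a three-membered ring share one carbon-carbon bond. Written with the labels used from here on, it is `C[N:1]1[O:9][C@:5]2(N)[C@@:6]1(C)[CH2:2]2`. The heterocycle is made up of N1, O9, C5 and C6; the carbocycle is made up of C5, C6 and the methylene carbon C2. N1 bears a methyl group, C6 bears another, and C5 bears an amino group. The bond that the two rings share is C5-C6, and the bond between the two heteroatoms is N1-O9. The opening step changes exactly this pair: in step 1 C5-C6 and N1-O9 break. Both bonds belong to the heterocycle, and one of them belongs to the carbocycle as well; with the two gone, neither ring remains. The other two bonds of the heterocycle are kept, and their drawn order changes: C6-N1 rises to a double bond, and C5-O9 rises to a double bond. At the saddle point the reacting atoms form a ring of four atoms.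

What is at hand for this step is three still pictures: the reactant, the saddle point and the product. The question that the middle picture can answer is how much of each bond is present there. On the measure used: bond orders are Wiberg bond orders in the IAO basis and charges are IAO charges, at B3LYP-D3(BJ)/def2-SVP on the data set's geometries. For the two bonds that break, the computed values are a C5-C6 bond order of 0.51 at the saddle point of step 1 and an N1-O9 bond order of 0.59. The distances that belong to them are C5-C6 at 1.77 Å and N1-O9 at 1.80 Å. For the two bonds that are kept, the saddle point shows a C6-N1 bond order of 1.16 and a C5-O9 bond order of 1.11. These numbers describe one geometry alone.

The product of this step is `C/N=C(/C)CC(N)=O`, with labels `C/[N:1]=[C:6](/C)[CH2:2][C:5](N)=[O:9]`. It is an open chain. At one side stands an imine group, C6 doubly bonded to N1, each with its methyl group. At the other side stands a primary amide group, C5 doubly bonded to O9 and bearing the amino group. The methylene carbon C2 sits between them, singly bonded to C5 and to C6. Read against the reactant of the step, the atoms that made up the heterocycle are now divided into two pairs, and C2 is the only link between the pairs. What can change next in this open chain, and which atom of the amide group takes part?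

Which of several like atoms carries a label into the next step is our convention, no finding; otherwise an atom keeps its label throughout.

In step 2 C6-O9 forms and C6-C2 breaks. In the reactant of the second step the imine carbon C6 is bonded to C2; in its product C6 is bonded to O9. The atoms C2, C5 and O9 answer in their drawn bond orders: C5-C2 rises to a double bond, and C5-O9 drops to a single bond. Here too the reacting atoms form a ring of four atoms at the saddle point, made up of C6, C2, C5 and O9. How far apart is C6 from each of its two partners in that picture? The optimised saddle point has C6-O9 at 1.97 Å and C6-C2 at 2.34 Å at the saddle point of step 2. The bond orders that belong to these distances are a C6-O9 bond order of 0.33 and a C6-C2 bond order of 0.28. Within the unit of C2, C5 and O9 the calculation finds a C5-C2 bond order of 1.30 and a C5-O9 bond order of 1.33.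

The last structure is `C=C(N)O/C(C)=N\C`, with labels `C/[N:1]=[C:6](/C)[O:9][C:5](N)=[CH2:2]`. O9 is now a bridging oxygen, singly bonded to C6 on one side and to C5 on the other. C5 bears the amino group and a double bond to C2, which has become a terminal methylene group. The imine group of C6 and N1, with its two methyl groups, is drawn alike on both sides of this step. From the first structure to the last, by the labels: C6-O9 is there at the end and was not at the start; C5-C6, N1-O9 and C6-C2 were there at the start and are not at the end.

So much can be read off the drawings and the two saddle-point geometries. Left open are the heights: how high does each saddle point stand, how do the three molecules lie against each other, and does the step with the highest saddle point also have the highest barrier?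

A barrier counts from the molecule before its step, optimised on its own; all energies are electronic energies, without zero-point or thermal corrections, at B3LYP-D3/TZVP in the gas phase. Bond orders and charges are ours, at B3LYP-D3(BJ)/def2-SVP on the RGD1 data set's geometries; the energies, at B3LYP-D3/TZVP, are the set's own; it tied each saddle point to its reaction by a trained classifier and reports no path followed from any of them at a DFT level. The data set lists step 1 in the opposite direction: there the side told here as the reactant is listed as the product, and the barrier told here is counted from the data set's own energies of the saddle point and of that side. The numbers do not say that a molecule would take this road: the data set holds each step as an entry of its own, and the joining is ours: one entry's product is the next entry's reactant, and its energies in the two entries agree within 0.05 kcal/mol. The profile in kcal/mol, heights counted from the starting molecule: step 1, a barrier of 21.8 to a saddle point at 21.8, product at -87.5; step 2, a barrier of 61.8 to a saddle point at -25.7, product at -61.6. How a height is made is seen on the second step: the product of step 1 lies 87.5 kcal/mol below the starting molecule; step 2's barrier is 61.8 kcal/mol; so its saddle point lies 25.7 kcal/mol below the starting molecule. On the top of the chain: the highest point of this chain is the saddle point of step 1, 21.8 kcal/mol above the starting molecule. The largest rise from a point of this chain to a later saddle point is 61.8 kcal/mol, from the product of step 1 to the saddle point of step 2. As for the last structure, this chain ends 61.6 kcal/mol below the starting molecule. Step 2 has the largest barrier, 61.8 kcal/mol, which is also the largest rise to any later saddle point: judged by electronic energy, it is the slowest step of this chain. The slowest step of this chain is not its highest point: step 2 has the largest barrier, and the highest point is the saddle point of step 1.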